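`CCC/[CH:5]=[N+:3]1\CCC(=O)[N-:7]1.C[CH:2]=[O:4]`

C5 carries a propyl group and one hydrogen and is double-bonded to N3, a ring nitrogen with a formal positive charge. Next to N3 in the same ring stands N7, with a formal negative charge and a bond to the ring's carbonyl carbon. Two methylene groups link N3 to that carbonyl carbon. The ring has five atoms. In the other molecule, C2 carries a methyl group and one hydrogen and is double-bonded to O4.

The two molecules react as drawn here: `CCC/[CH:5]=[N+:3]1\CCC(=O)[N-:7]1.C[CH:2]=[O:4]>>CCC[C@H:5]1[N:3]2CCC(=O)[N:7]2[O:4][C@@H:2]1C`. Two bonds form, C5-C2 and N7-O4. C5-N3 drops to a single bond, and so does C2-O4. In the product, N3 and N7 carry no formal charge. The step drawn here, read from left to right, is a 1,3-dipolar cycloaddition of an azomethine imine to a carbonyl group. This way round is one of two ways in which these two partners could add; calculation alone does not settle which way such partners take in an experiment.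

The saddle point between these two ends has the exo shape. How high does it stand, and does that height come as one number? A count needs a kind of energy, a zero, a method and a medium. The setting, unless another is named: electronic energy, ωB97M-V/def2-TZVP//B3LYP-D3(BJ)/def2-SVP, the gas phase, with a barrier measured from the separated molecules. In the calculation, the climb to this saddle point comes out as a barrier of 19.8 kcal/mol at ωB97M-V/def2-TZVP//B3LYP-D3(BJ)/def2-SVP in the gas phase, in electronic energy, above the separated molecules.

From where else can the count begin? The two partners form a complex, and the minimum at the reactant end of the path is a starting point of its own. Taken from there, the same saddle point has a barrier of 29.6 kcal/mol at ωB97M-V/def2-TZVP//B3LYP-D3(BJ)/def2-SVP in the gas phase, in electronic energy, above the complex of the two partners.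

How far apart do the two zeros lie? Counted from the complex of the two partners the barrier in electronic energy at B3LYP-D3(BJ)/def2-SVP in the gas phase is 11.3 kcal/mol higher than counted from the separated molecules. The depth of the complex is no sharp number here: in a double-zeta basis close partners borrow each other's basis functions, and that lowers both the complex and the transition state by a few kcal/mol against the separated molecules.

Now the method of the energy. The geometries stay in place, and the question is what each method makes of them. With the saddle point and the minima on both sides kept as optimised at B3LYP-D3(BJ)/def2-SVP, the barrier in electronic energy above the separated molecules in the gas phase comes to 16.6 kcal/mol at B3LYP-D3(BJ)/def2-SVP, 21.7 kcal/mol at B3LYP-D3(BJ)/def2-TZVP, 17.5 kcal/mol at M06-2X/6-31G(d), 17.0 kcal/mol at ωB97X-D/def2-SVP and 19.8 kcal/mol at ωB97M-V/def2-TZVP.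

How far does each value move from the one at the geometry's own level? In one case, with B3LYP-D3(BJ)/def2-SVP as the reference, B3LYP-D3(BJ)/def2-TZVP//B3LYP-D3(BJ)/def2-SVP gives a barrier, counted from the separated molecules, that is 5.1 kcal/mol higher, in electronic energy in the gas phase. In a second case, with B3LYP-D3(BJ)/def2-SVP as the reference, M06-2X/6-31G(d)//B3LYP-D3(BJ)/def2-SVP moves the barrier, counted from the separated molecules, by no more than 0.9 kcal/mol, in electronic energy in the gas phase: the two values count as about the same. In a third case, with B3LYP-D3(BJ)/def2-SVP as the reference, ωB97X-D/def2-SVP//B3LYP-D3(BJ)/def2-SVP moves the barrier, counted from the separated molecules, by no more than 0.4 kcal/mol, in electronic energy in the gas phase: the two values count as about the same.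

Last comes the medium. What does a surrounding continuum do to the count from the separated molecules? With one solvent, going from the gas phase to a conductor-like polarizable continuum model of acetonitrile at B3LYP-D3(BJ)/def2-SVP, in electronic energy, raises the barrier, counted from the separated molecules, by 4.9 kcal/mol, and going from the gas phase to the SMD (solvation model based on density) continuum model of acetonitrile at B3LYP-D3(BJ)/def2-SVP, in electronic energy, raises the barrier, counted from the separated molecules, by 4.5 kcal/mol. With the other solvent, going from the gas phase to a conductor-like polarizable continuum model of toluene at B3LYP-D3(BJ)/def2-SVP, in electronic energy, raises the barrier, counted from the separated molecules, by 2.6 kcal/mol, and going from the gas phase to the SMD (solvation model based on density) continuum model of toluene at B3LYP-D3(BJ)/def2-SVP, in electronic energy, raises the barrier, counted from the separated molecules, by 2.8 kcal/mol.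

Where does the step lead, once both new bonds stand? The path has a 17.5 kcal/mol reaction energy at ωB97M-V/def2-TZVP//B3LYP-D3(BJ)/def2-SVP in the gas phase, in electronic energy, between the minima at the two ends of the path. The step also has a 24.1 kcal/mol reaction energy at B3LYP-D3(BJ)/def2-SVP in the gas phase, in electronic energy, between the minima at the two ends of the path.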